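Start with what the drawing alone allows. The reactant is `C=C[C:5](N)([OH:6])[CH:4](C)[C:9](O)=[O:3]`. C5 carries four things: a vinyl group, an amino group, the hydroxyl oxygen O6 with its hydrogen H6, and the neighbouring carbon C4. C4 bears a methyl group and the carboxylic acid carbon C9, and C9 is double-bonded to O3 and also holds a hydroxyl group of its own. The products are `C=C[C:5](N)=[O:6]` and `C[CH:4]=[C:9](O)[OH:3]`.

Comparing the two sides atom by atom gives the list of changes. C4-C5 breaks, which splits the skeleton into two molecules. H6-O6 breaks and O3-H6 forms, so the hydrogen moves from the hydroxyl oxygen to the acid's carbonyl oxygen. Around these, C5-O6 rises to a double bond, C9-C4 rises to a double bond, and C9-O3 drops to a single bond. Count the atoms involved: O3, C9, C4, C5, O6 and H6 form a ring of six atoms at the transition state.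

The drawing says nothing beyond that, and a sceptic has to ask several things. Where on the path does the transition state lie? How do the carbon-carbon bond and the two bonds to H6 stand there? Does the hydrogen leave O6 as it arrives at O3, or is there an interval in which it belongs to neither? How high is the barrier, and how does the value depend on the method?

Two conventions are needed to make any number readable. On energies, the level is B3LYP-D3(BJ)/def2-SVP in the gas phase and the energies are given in electronic energy, unless something else is named; a barrier is counted from the minimum at the reactant end of the path. On bonding, the bond orders are of Wiberg's kind, in the IAO basis and the charges are IAO charges.

Now to the top of the path, where the thing to look at is the position of H6 between its two oxygens and the distance that has opened between C4 and C5. The calculation finds that at 68% of the stretch of the path in which the bonds change the electronic energy at B3LYP-D3(BJ)/def2-SVP in the gas phase is 19.4 kcal/mol above the minimum at the reactant end of the path, with O3-H6 at 1.32 Å (bond order 0.32), H6-O6 at 1.11 Å (0.54), C4-C5 at 2.37 Å (0.26). This is the saddle point itself: the transition state lies at 68% of the stretch of the path in which the bonds change.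

What of the relative progress of the changes at that point? In the computed structure, at the transition state, C4-C5 is further along than O3-H6, and at the transition state, C4-C5 is further along than H6-O6.

That leaves the question about the hydrogen's two bonds. As for the handover, along the path H6-O6 and O3-H6 change together.

How much is the height worth as a number? The path's own level yields a 19.4 kcal/mol barrier in electronic energy above the minimum at the reactant end of the path at B3LYP-D3(BJ)/def2-SVP in the gas phase. A single-point energy on the same geometries yields a 28.4 kcal/mol barrier in electronic energy above the minimum at the reactant end of the path at ωB97M-V/def2-TZVP//B3LYP-D3(BJ)/def2-SVP in the gas phase.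

The remaining thing to know is what the far end of the stretch looks like: whether the former H6 sits on O3, what remains between it and O6, how far apart the two carbons are, and where the energy stands. There, at 100% of the stretch of the path in which the bonds change the electronic energy at B3LYP-D3(BJ)/def2-SVP in the gas phase is 10.7 kcal/mol above the minimum at the reactant end of the path, with O3-H6 at 1.00 Å (bond order 0.69), H6-O6 at 1.54 Å (0.17), C4-C5 at 2.63 Å (0.05).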